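Student: When someone quotes "the barrier" of this ring closure, which number do they mean?

Tutor: Start with the drawn structures. In `Fc1c(F)c(F)c([C:5]([CH:8]=[C:4]=[O:6])=[O:3])c(F)c1F` the carbon C5 carries a pentafluorophenyl ring and the oxygen O3, and through the methine C8 it is joined to the ketene carbon C4, which bears O6. In `C[C:2](C(F)(F)F)=[O:9]` the carbonyl carbon C2 carries a methyl group and a trifluoromethyl group beside O9. O3-C2 forms and C4-O9 forms, so a six-membered ring closes to give `C[C@@]1(C(F)(F)F)OC(=O)C=C(c2c(F)c(F)c(F)c(F)c2F)O1`.

The forecaster reasoned that C4 is strongly electrophilic and that the pentafluorophenyl group pulls further electron density out of the conjugated chain. It reasoned that the trifluoromethyl group makes C2 ready to accept O3, while it thought that the same group weakens O9 as a nucleophile. The forecaster judged such additions to be facile because a ketene is a high-energy cumulene. For the reaction energy, it expected a release of energy from trading the ketene and the ketone carbonyl for two single bonds and a conjugated ring. The forecaster thought that the fluorinated ketone is a destabilised carbonyl, so that consuming it should release still more.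

Now a convention is needed: energies are given in electronic energy at ωB97M-V/def2-TZVP//B3LYP-D3(BJ)/def2-SVP in the gas phase, unless something else is named, and a barrier is counted from the separated molecules. For the saddle point the calculation finds a barrier in electronic energy above the separated molecules at ωB97M-V/def2-TZVP//B3LYP-D3(BJ)/def2-SVP in the gas phase that comes to 2.4 kcal/mol. On the height of this climb, the blind forecast of 18.0 kcal/mol for the barrier in electronic energy above the separated molecules at ωB97M-V/def2-TZVP//B3LYP-D3(BJ)/def2-SVP in the gas phase came out 15.6 kcal/mol too high. The blind forecast of -24.0 kcal/mol for the reaction energy in electronic energy between the separate, relaxed molecules of the two sides at ωB97M-V/def2-TZVP//B3LYP-D3(BJ)/def2-SVP in the gas phase came out 6.2 kcal/mol too high.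

Next, change the kind of energy and leave everything else alone. With vibrations included, going from electronic energy to electronic energy with zero-point energy at B3LYP-D3(BJ)/def2-SVP in the gas phase raises the barrier, counted from the separated molecules, by 1.5 kcal/mol. As for the enthalpy, going from electronic energy to enthalpy at B3LYP-D3(BJ)/def2-SVP in the gas phase moves the barrier, counted from the separated molecules, by 0.8 kcal/mol, which counts as about the same. For the free energy, going from electronic energy to free energy (harmonic, 1 atm) at B3LYP-D3(BJ)/def2-SVP in the gas phase raises the barrier, counted from the separated molecules, by 16.2 kcal/mol. The computed result with the other treatment of the low modes is a barrier in free energy (low modes after Grimme, 1 atm) above the separated molecules at ωB97M-V/def2-TZVP//B3LYP-D3(BJ)/def2-SVP in the gas phase that comes to 19.0 kcal/mol. The standard state of a free energy for dissolved species is the concentration at which every species is taken to be present, by convention one mole per litre in place of one atmosphere of gas. In that standard state one has a barrier in free energy (low modes after Grimme, 1 M) above the separated molecules at ωB97M-V/def2-TZVP//B3LYP-D3(BJ)/def2-SVP in the gas phase that comes to 17.1 kcal/mol.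

Finally, keep the geometries and change the level: the barrier in electronic energy above the separated molecules in the gas phase, always with the saddle point and the minima on both sides as optimised at B3LYP-D3(BJ)/def2-SVP, comes to -4.4 kcal/mol at B3LYP-D3(BJ)/def2-SVP, -4.2 kcal/mol at B3LYP-D3(BJ)/6-31G(d), 1.8 kcal/mol at B3LYP-D3(BJ)/def2-TZVP, 5.9 kcal/mol at ωB97X-D/def2-TZVP and 2.4 kcal/mol at ωB97M-V/def2-TZVP.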